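`N#C[C:5](=[CH2:6])[CH-:7][N+:1]#[C:4]C1CCCC1`

The structures as drawn place a cyclopentyl ring on C4 and a cyano group on C5, while C6 is a methylene end and C7, which carries one hydrogen and the formal negative charge, stands next to the formally positive N1: `N#C[C:5](=[CH2:6])[CH-:7][N+:1]#[C:4]C1CCCC1>>N#C[C:5]1=[CH:7][N:1]=[C:4](C2CCCC2)[CH2:6]1`.

The step drawn here, read from left to right, is a 1,5-electrocyclisation of a C-vinyl nitrile ylide.

One bond forms and none breaks as drawn. The new bond is C4-C6, which joins the carbon bearing the cyclopentyl ring to the methylene end. The product as drawn holds a five-membered ring, and it carries no formal charges. C5-C6 drops to a single bond and C7-C5 rises to a double bond. C4-N1, drawn triple on the left, stands double on the right. The cyano group stays on C5 and the cyclopentyl ring stays on C4 from one side of the arrow to the other.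

The saddle point and the minima on both sides were optimised at B3LYP-D3(BJ)/def2-SVP in the gas phase, and every other level here is a single point on those geometries. How high is the barrier to forming C4-C6 at the level of the optimisation? What do the two single-point levels give for that barrier, and how far do their values lie from the first? What separates reactant and product in energy at each level?

What follows is electronic energy at B3LYP-D3(BJ)/def2-SVP in the gas phase, with each barrier counted from the reactant at its lowest located minimum, wherever nothing else is named. The calculation finds a barrier of 14.0 kcal/mol at B3LYP-D3(BJ)/def2-SVP in the gas phase, in electronic energy, above the reactant at its lowest located minimum. One single point then gives a barrier of 14.5 kcal/mol at B3LYP/def2-SVP//B3LYP-D3(BJ)/def2-SVP in the gas phase, in electronic energy, above the reactant at its lowest located minimum. The other single point gives a barrier of 12.6 kcal/mol at ωB97X-D/def2-SVP//B3LYP-D3(BJ)/def2-SVP in the gas phase, in electronic energy, above the reactant at its lowest located minimum.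

Now the product. The optimised structures come with a reaction energy of -42.2 kcal/mol at B3LYP-D3(BJ)/def2-SVP in the gas phase, in electronic energy, between the reactant and the product, each at its lowest located minimum. The first single point brings a reaction energy of -42.4 kcal/mol at B3LYP/def2-SVP//B3LYP-D3(BJ)/def2-SVP in the gas phase, in electronic energy, between the reactant and the product, each at its lowest located minimum. The second single point brings a reaction energy of -50.7 kcal/mol at ωB97X-D/def2-SVP//B3LYP-D3(BJ)/def2-SVP in the gas phase, in electronic energy, between the reactant and the product, each at its lowest located minimum.

How far do the barriers lie from the level of the optimisation? From B3LYP-D3(BJ)/def2-SVP to B3LYP/def2-SVP//B3LYP-D3(BJ)/def2-SVP the barrier, counted from the reactant at its lowest located minimum, moves by 0.5 kcal/mol: the two values count as about the same; both barriers are in electronic energy in the gas phase. For the second single point, from B3LYP-D3(BJ)/def2-SVP to ωB97X-D/def2-SVP//B3LYP-D3(BJ)/def2-SVP the barrier, counted from the reactant at its lowest located minimum, falls by 1.4 kcal/mol; both barriers are in electronic energy in the gas phase.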